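`COC(=O)[C@@:5]12[C@@](C)(Br)C[C@@H:7]([CH:8]=[CH:4]1)[O:3][C:1]2=O`

Two bonds have to break in this step and none has to form: C5-C1 and C7-O3 in `COC(=O)[C@@:5]12[C@@](C)(Br)C[C@@H:7]([CH:8]=[CH:4]1)[O:3][C:1]2=O>>COC(=O)[C:5]1=[CH:4][CH:8]=[CH:7]C[C@]1(C)Br.O=[C:1]=[O:3]`.

As drawn, from left to right, this step is a retro-Diels-Alder loss of carbon dioxide from the bicyclic adduct of a 2-pyrone and an alkene.

The starting material, `COC(=O)[C@:5]12[CH:4]=[CH:8][C@H:7](C[C@]1(C)Br)[O:3][C:1]2=O`, is built from three two-atom bridges strung between the bridgehead carbons C5 and C7. One bridge is the alkene unit, C4 and C8, each with one hydrogen; C4 is tied to C5 and C8 is tied to C7. The second bridge is the lactone link: C1 is tied to C5, O3 is tied to C7, and C1 also carries the carbonyl oxygen. The third bridge is a pair of carbons that takes no part in the bond changes as drawn: a methylene group on C7, and on C5 a carbon that bears a methyl group and a bromine.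

Now the surroundings of the two breaking bonds. C5 has no hydrogen. Its four neighbours are all carbons: C1, C4, the carbon bearing methyl and bromine, and the carbonyl carbon of a methyl ester group. That puts two carbonyl groups on C5, the lactone one at C1 and the ester. C7 has one hydrogen, and its other neighbours are O3, C8 and the methylene carbon. The two breaking bonds differ in kind: C5-C1 joins two carbons, and C7-O3 joins carbon to oxygen.

Cutting both bonds frees C1 with its two oxygens as carbon dioxide, `O=[C:1]=[O:3]`. In that small molecule O3-C1 rises to a double bond. What stays behind is `COC(=O)[C:5]1=[CH:4][CH:8]=[CH:7]C[C@]1(C)Br`, a six-membered carbon ring. In it C5-C4 rises to a double bond, C8-C7 rises to a double bond, and C4-C8 drops to a single bond. The ring's one double bond has thus become two, joined through C4-C8. The methyl ester group stays on C5, now a carbon of a double bond, and the neighbouring carbon keeps its methyl group and its bromine.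

At the top of the path, how far have C5-C1 and C7-O3 come?

At B3LYP-D3(BJ)/def2-SVP in the gas phase: electronic energies, counted from the minimum at the reactant end of the path; a bond's progress is the share made of its change in Wiberg bond order between the path's two ends. The step has a barrier of 27.5 kcal/mol and a reaction energy of -17.4 kcal/mol. The saddle point in numbers: C5-C1 1.86 Å (bond order 0.54) and C7-O3 2.11 Å (bond order 0.30). At the saddle point the two breaking bonds have come 53% of their way on the mean; its class, 246 steps computed alike, has a median of 54%, with eight of ten from 53% to 55%: this step lies at the lower edge of that span, within a point of its end. These steps split at their median reaction energy, -9.5 kcal/mol: the more downhill half has its saddle points at a median of 54%, the other half at 54%: within a point of each other: in this class the two halves do not part; this step is of the more downhill half. Three classes, computed alike and ordered by their median reaction energies, each with that median and, behind it, the median of how far the bonds have come at its saddle points: a [4+2] cycloaddition of an alpha-oxoketene with an alkyne to a 4H-pyran-4-one, 292 steps: -58.4 kcal/mol, 24%; this step's class, 246 steps: -9.5 kcal/mol, 54%; a loss of carbon monoxide from a furan-2,3-dione to an alpha-oxoketene, 328 steps: +19.0 kcal/mol, 68%. In 0 of every 100 steps of this step's class the bond that stands in C5-C1's place is further along at the saddle point than the one in C7-O3's, in 100 the other way round; in 0 the two are level or no call can be made; in this step C7-O3 is the further along. Within one point of the median of this step's class: there lie eight of ten or more of its steps, and so much a next step of the class has to allow for. With the geometries unchanged, a better level, ωB97M-V/def2-TZVP, gives this step a barrier of 34.7 kcal/mol and a reaction energy of -12.0 kcal/mol.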